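`O=c1o[cH:3][cH:9][cH:2][cH:4]1.C[C:5](C)=[CH2:8]>>C[C:5]1(C)[C@H:3]2OC(=O)[C@H:4]([CH:2]=[CH:9]2)[CH2:8]1`

`O=c1o[cH:3][cH:9][cH:2][cH:4]1.C[C:5](c1ccc(F)cc1)=[CH2:8]>>C[C@@:5]1(c2ccc(F)cc2)[C@H:3]2OC(=O)[C@H:4]([CH:2]=[CH:9]2)[CH2:8]1`

As drawn, from left to right, either reaction is a Diels-Alder reaction of a 2-pyrone with an alkene.

One group separates these two drawings: the alkene of the methyl member has two methyl groups on C5, and the alkene of the 4-fluorophenyl member has one methyl group and one 4-fluorophenyl group there. That 4-fluorophenyl group is a benzene ring joined to C5 through one ring carbon, with fluorine on the ring carbon opposite. The other partner is the same in both members: the pyrone, a six-membered ring that holds one oxygen and a carbonyl carbon side by side. From that oxygen the ring runs on through C3, C9, C2 and C4 and returns to the carbonyl carbon. Its double bonds are C3-C9 and C2-C4, which makes a diene with its ends at C3 and C4. The alkene double bond is C5-C8, and C8 is a methylene end with two hydrogens.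

Two bonds form, in both members alike: C4-C8 and C3-C5. C9-C3 drops to a single bond, as do C4-C2 and C8-C5, and C2-C9 rises to a double bond. The changed group stands directly on C5, an atom that gains a bond. Each product is a bridged lactone: C3 and C4 are now linked by three two-atom bridges, one through the ring oxygen and the carbonyl carbon, one through C9 and C2, and one through C5 and C8.

The numbers compared are barriers at B3LYP-D3(BJ)/def2-SVP in the gas phase; each structure is optimised at B3LYP-D3(BJ)/def2-SVP, and the harmonic frequencies are computed on it at the same level; no lower barrier is named where the two lie within 1.0 kcal/mol; a barrier means, for both members, the height above the separated molecules; the free energies are for 298.15 K, each molecule taken as an ideal gas at 1 atm; two freely moving molecules have become one body at the saddle point, which trades translation and rotation for vibration, and the free energy counts this trade where the electronic energy does not.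

The barriers in electronic energy are 18.5 kcal/mol for the methyl member and 16.4 kcal/mol for the 4-fluorophenyl member; between the two lies a gap of 2.1 kcal/mol, the 4-fluorophenyl member being the lower.

In free energy, the methyl member has a barrier of 33.3 kcal/mol and the 4-fluorophenyl member one of 31.9 kcal/mol; the gap is 1.4 kcal/mol, and the lower barrier is the 4-fluorophenyl member's.

With the change of the kind of energy the methyl member's barrier moves by +14.8 kcal/mol and the 4-fluorophenyl member's by +15.5 kcal/mol; taken as the 4-fluorophenyl member's barrier less the methyl member's, the gap is -2.1 kcal/mol in electronic energy and -1.4 kcal/mol in free energy, a move of 0.7 kcal/mol.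

With 183 pairs of 132 reactions of this class counted, the sizes of the moves have these medians: 15.0 kcal/mol for a barrier, 0.4 kcal/mol for a gap; for eight of ten gaps the move is 0.7 kcal/mol or less; among the 132 pairs with a called gap in electronic energy the order is the same in free energy for 119, the other way round for 1 and too close to call for 12; the count takes in this pair too.

When a further pair of the class is taken up, the gap in electronic energy carries over to free energy as it is, within 0.7 kcal/mol in eight cases of ten; the barriers themselves move at least twice as far: 15.0 kcal/mol in the median against 0.4 kcal/mol; how true the harmonic treatment is lies outside these numbers.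

This pair's own move of the gap, 0.7 kcal/mol, lies within the 0.7 kcal/mol that covers eight cases of ten; the 4-fluorophenyl member has the lower barrier in electronic energy and in free energy alike: the order holds.

How often such an estimate holds was counted on some computed cases of the class; for further cases it may hold less often.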